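In the step `C[C@@H:9](c1c(F)c(F)c(F)c(F)c1F)[OH:7].COC[CH:2]=[O:1]>>C[C:9](c1c(F)c(F)c(F)c(F)c1F)=[O:7].COC[CH2:2][OH:1]`, which bonds change between which atoms, what stands at the reacting atoms, and what does the calculation give for the barrier? The alcohol `C[C@H:9]([OH:7])c1c(F)c(F)c(F)c(F)c1F` has as its reacting carbon C9, which bears a methyl group, a pentafluorophenyl ring, the hydroxyl oxygen O7 and the hydrogen H9, while O7 carries the hydrogen H7. C9 is drawn with a defined configuration. Five fluorine atoms fill the free ring positions, two of them on the ring carbons next to the one joined to C9. The aldehyde `COC[CH:2]=[O:1]` has as its reacting carbon C2, which is doubly bonded to O1 and bears a hydrogen and a methoxymethyl group. As drawn, from left to right, this step is an uncatalysed transfer of two hydrogens from an alcohol to a carbonyl group. H9 passes from C9 to C2, and H7 passes from O7 to O1. H9-C9 and O7-H7 break, and H9-C2 and H7-O1 form. C9-O7 rises to a double bond, and C2-O1 drops to a single bond. The alcohol becomes the ketone `C[C:9](=[O:7])c1c(F)c(F)c(F)c(F)c1F`, where C9 bears the methyl group and the ring and has no defined configuration. The aldehyde becomes the alcohol `COC[CH2:2][OH:1]`, where C2 carries two hydrogens and O1 carries the former H7. All barriers rest on electronic energies from B3LYP-D3(BJ)/def2-SVP; no structure was relaxed in a solvent model: each such model acts on the gas-phase geometries as they are; as its zero a barrier has the separated molecules. This step has a barrier of 17.3 kcal/mol in the gas phase and one of 18.8 kcal/mol in a conductor-like polarizable continuum model of toluene; that makes a shift of +1.5 kcal/mol. With 249 steps of this class counted, eight of ten shifts lie from +1.0 kcal/mol to +1.7 kcal/mol, around a median of +1.4 kcal/mol; this step, itself counted, lies within that span. Where a further step of this class comes in, the barrier in the gas phase plus 1.4 kcal/mol serves as the estimate of the one in the conductor-like model of toluene, plus or minus 0.4 kcal/mol (so far does the span reach from its median); the margin is on the shift alone, not on how true the continuum model is. With this step's own numbers the rule reads 17.3 kcal/mol plus 1.4 kcal/mol, or 18.7 kcal/mol; in the conductor-like model of toluene the calculation finds 18.8 kcal/mol; the gap, 0.1 kcal/mol, lies inside the margin; the barrier in the gas phase, left as it is, lies 1.5 kcal/mol from the value computed in the conductor-like model of toluene. With the geometries unchanged, a better level, ωB97M-V/def2-TZVP, gives this step a gas-phase barrier of 27.8 kcal/mol.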